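Start with what you can read off the drawing, `F[C:12]1=[CH:2][CH2:10][CH2:7][CH:3]=[CH:13]1.N#C/[CH:5]=[CH:1]/C#N>>F[c:12]1[cH:2][cH:10][cH:7][cH:3][cH:13]1.N#C[CH2:5][CH2:1]C#N`, and look at the groups: a fluorine sits on C12 of the ring, and a cyano group sits on each of C5 and C1. The step drawn here, read from left to right, is a transfer of two hydrogens from a dihydroarene to an alkene, drawn as one step.

Which molecule is which? The dihydroarene is `F[C:12]1=[CH:2][CH2:10][CH2:7][CH:3]=[CH:13]1`, a six-membered carbon ring with two drawn double bonds, C12-C2 and C3-C13, joined to each other through the single bond C13-C12. The two remaining ring atoms, C10 and C7, are neighbouring methylene carbons, linked by the single bond C10-C7. C10 carries H10 and C7 carries H7, each beside a second hydrogen that stays in place. C2 stands between C10 and the fluorine-bearing C12, and C3 stands next to C7. Each of C2, C3 and C13 bears one hydrogen.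

And the partner? The alkene is `N#C/[CH:5]=[CH:1]/C#N`, drawn trans about C5-C1. Each of C5 and C1 bears one hydrogen and its cyano group.

Which bonds change? Two bonds break, C10-H10 and C7-H7. Two bonds form, H10-C5 and H7-C1: you can see that H10 leaves C10 for C5, and H7 leaves C7 for C1. C5-C1 drops to a single bond. The fluorine and the two cyano groups stay on their carbons.

What is new on the right? The ring is now the benzene ring of fluorobenzene, `F[c:12]1[cH:2][cH:10][cH:7][cH:3][cH:13]1`: C10-C7, C10-C2, C7-C3 and C13-C12 gain double-bond character, C3-C13 and C12-C2 stand as ring bonds of the same kind, and C10 and C7 each bear one hydrogen. The alkene has become `N#C[CH2:5][CH2:1]C#N`, with C5 and C1 as methylene carbons, each bearing a cyano group.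

Counted from the separated molecules; in this class two molecules meet at the saddle point; all at B3LYP-D3(BJ)/def2-SVP in the gas phase, the geometries and harmonic frequencies too. The energy that vibrations keep at absolute zero, the zero-point energy, differs between starting point and saddle point: that difference is added. A correction of -3.2 kcal/mol leads from 19.3 kcal/mol in electronic energy to 16.1 kcal/mol with zero-point energy. 33 reactions counted for the class: a median correction of -3.2 kcal/mol, four in five between -3.5 kcal/mol and -2.4 kcal/mol. For a further reaction of the class: its electronic barrier less 3.2 kcal/mol, margin 0.8 kcal/mol: enough in at least four of five counted reactions. Here: 16.1 kcal/mol with the median correction, 16.1 kcal/mol by the calculation: 0.0 kcal/mol apart, inside the margin. With the geometries unchanged, a better level, ωB97M-V/def2-TZVP, gives this step an electronic barrier of 30.2 kcal/mol.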